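In `Cl[c:5]1o[cH:3][cH:8][cH:2]1.N#Cc1cccc([CH:4]=[O:9])c1>>N#Cc1cccc([C@H:4]2[C@@:5]3(Cl)O[C@H:3]([CH:8]=[CH:2]3)[O:9]2)c1`, two bonds have to be made, C5-C4 and C3-O9, and none is drawn as broken. That list is still short of the whole change. C5-C2 drops to a single bond, C8-C3 drops to a single bond and C4-O9 drops to a single bond, while C2-C8 rises to a double bond. The chlorine stays on C5, and C4 still carries the benzene ring with its cyano group. At the transition state the reacting atoms form a ring of six atoms, and the shape is exo.

The step drawn here, read from left to right, is a hetero-Diels-Alder reaction of a diene with a heterodienophile.

A careful reader needs three answers before trusting any quoted barrier. How high is it? From where is it counted? And what happens to the figure when the energy method or the surrounding medium is changed?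

Every number needs its terms, so these come first. Here the level is ωB97M-V/def2-TZVP//B3LYP-D3(BJ)/def2-SVP in the gas phase, energies are told in electronic energy and a barrier is measured from the separated molecules, save where something else is named. For the height, the calculation gives a barrier of 23.6 kcal/mol above the separated molecules, in electronic energy at ωB97M-V/def2-TZVP//B3LYP-D3(BJ)/def2-SVP in the gas phase.

Is that the only defensible starting point? Two partners can also meet before they react. The same saddle point also carries a barrier of 28.9 kcal/mol above the complex of the two partners, in electronic energy at ωB97M-V/def2-TZVP//B3LYP-D3(BJ)/def2-SVP in the gas phase. How far apart do the two zeros lie at the level of the geometries?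

Counted from the complex of the two partners the barrier in electronic energy at B3LYP-D3(BJ)/def2-SVP in the gas phase is 7.8 kcal/mol higher than counted from the separated molecules. Keep basis-set superposition in mind: with a double-zeta basis, partners that sit close use each other's basis functions, so the complex and the saddle point both come out a few kcal/mol too low relative to the separated molecules.

Now the second question. Keep every structure fixed and change only the method that prices it: what happens to the number?

With the saddle point and the minima on both sides kept as optimised at B3LYP-D3(BJ)/def2-SVP, the barrier in electronic energy above the separated molecules in the gas phase comes to 22.4 kcal/mol at B3LYP-D3(BJ)/def2-SVP, 21.3 kcal/mol at M06-2X/6-31G(d), 24.8 kcal/mol at M06-2X/def2-TZVP, 21.5 kcal/mol at PBE0-D3(BJ)/def2-TZVP and 23.6 kcal/mol at ωB97M-V/def2-TZVP. Each of these needs checking against the geometry's own level, one at a time. With B3LYP-D3(BJ)/def2-SVP as the reference, M06-2X/6-31G(d)//B3LYP-D3(BJ)/def2-SVP gives a barrier, counted from the separated molecules, that is 1.1 kcal/mol lower, in electronic energy in the gas phase. The same functional with the other basis set brings its own shift: with B3LYP-D3(BJ)/def2-SVP as the reference, M06-2X/def2-TZVP//B3LYP-D3(BJ)/def2-SVP gives a barrier, counted from the separated molecules, that is 2.4 kcal/mol higher, in electronic energy in the gas phase. What of the remaining comparison? With B3LYP-D3(BJ)/def2-SVP as the reference, PBE0-D3(BJ)/def2-TZVP//B3LYP-D3(BJ)/def2-SVP moves the barrier, counted from the separated molecules, by no more than 0.9 kcal/mol, in electronic energy in the gas phase: the two values count as about the same.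

Last comes the medium, which has so far been absent. Does a continuum around the molecules move the figure? The barrier, counted from the separated molecules, moves by 0.2 kcal/mol on the way from the gas phase into a conductor-like polarizable continuum model of acetonitrile, at B3LYP-D3(BJ)/def2-SVP, in electronic energy: the two values count as about the same. The second model of that solvent gives its own answer: the barrier, counted from the separated molecules, moves by 0.0 kcal/mol on the way from the gas phase into the SMD (solvation model based on density) continuum model of acetonitrile, at B3LYP-D3(BJ)/def2-SVP, in electronic energy: the two values count as about the same. A different solvent comes next, and the barrier, counted from the separated molecules, moves by 0.1 kcal/mol on the way from the gas phase into a conductor-like polarizable continuum model of toluene, at B3LYP-D3(BJ)/def2-SVP, in electronic energy: the two values count as about the same. Its second model remains to be checked: the barrier, counted from the separated molecules, moves by 0.5 kcal/mol on the way from the gas phase into the SMD (solvation model based on density) continuum model of toluene, at B3LYP-D3(BJ)/def2-SVP, in electronic energy: the two values count as about the same.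

Where, then, does the step lead?

The step has a reaction energy that comes to 13.9 kcal/mol between the minima at the two ends of the path, in electronic energy at B3LYP-D3(BJ)/def2-SVP in the gas phase. The same path has a reaction energy that comes to 6.1 kcal/mol between the minima at the two ends of the path, in electronic energy at ωB97M-V/def2-TZVP//B3LYP-D3(BJ)/def2-SVP in the gas phase.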